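Which carbon does the boron move to when the dimethoxyboryl group shifts around this pyridine-bearing ring, and how high is the barrier each way?

Let us begin with the drawing, `CO[B:8](OC)[C@H:9]1[CH:4]=[CH:3][CH:6]=[C:5]1c1ccncc1`. The molecule has a five-membered carbon ring with two carbon-carbon double bonds, a cyclopentadiene. Boron, B8, carries two methoxy groups and sits on C9, the one saturated ring carbon, which also keeps a hydrogen. C9 has two ring neighbours. C4 bears a hydrogen and is double-bonded to C3. C5 bears the pyridine ring and is double-bonded to C6. C3 and C6 are joined by a single bond, and each carries a hydrogen. So the boron has two neighbouring carbons to go to, one with a hydrogen and one with the pyridine ring.

One path is the shift away from the group: `CO[B:8](OC)[C@H:9]1[CH:4]=[CH:3][CH:6]=[C:5]1c1ccncc1>>CO[B:8](OC)[C@@H:4]1[CH:9]=[C:5](c2ccncc2)[CH:6]=[CH:3]1`. Here B8-C4 forms and B8-C9 breaks. C9-C5 rises to a double bond, as does C3-C6, while C4-C3 and C6-C5 drop to single bonds. The boron ends on C4, and the pyridine ring stays on C5, now double-bonded to C9.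

The other path is the shift onto the substituted carbon: `CO[B:8](OC)[C@H:9]1[CH:4]=[CH:3][CH:6]=[C:5]1c1ccncc1>>CO[B:8](OC)[C@@:5]1(c2ccncc2)[CH:9]=[CH:4][CH:3]=[CH:6]1`. Here B8-C5 forms and B8-C9 breaks as well. C9-C4 rises to a double bond, as does C6-C3, while C5-C6 and C3-C4 drop to single bonds. C5 ends up bonded to boron, the pyridine ring and two ring carbons, with no hydrogen left on it. Both paths break the same bond, and they part at the carbon that receives the boron.

What would one expect from these drawings alone? The forecaster reasoned that the difference between the paths would come from the two receiving carbons. It reasoned that the shift away from the group would keep the pyridine ring on an unsaturated carbon in conjugation with the diene. The forecaster expected that this product would be at least as stable as the reactant. It thought that the barrier on this path should stay close to that of an unperturbed boryl shift on the ring. The forecaster reasoned that the shift onto the substituted carbon would turn C5 into a quaternary centre. It expected the pyridine ring to twist out of conjugation with the diene there. That loss should raise the energy of the product and with it the barrier. The boron with its methoxy groups would also have to approach a carbon already holding a ring. The forecaster expected that the shift away from the group would have the lower barrier, and it guessed how wide the gap would be.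

For the energies, unless something else is named, an energy here is an electronic energy at ωB97M-V/def2-TZVP on geometries from B3LYP-D3(BJ)/def2-SVP in the gas phase, and a barrier is counted from the reactant at its lowest located minimum. The blind forecast that the shift away from the group path would have the lower barrier holds: the barrier in electronic energy above the reactant at its lowest located minimum at ωB97M-V/def2-TZVP//B3LYP-D3(BJ)/def2-SVP in the gas phase on the shift onto the substituted carbon path, 20.2 kcal/mol, is higher than that on the shift away from the group path, 14.4 kcal/mol. On the width of that gap, the blind forecast of 4.0 kcal/mol for the gap by which the shift away from the group path would lie below the other, both barriers taken in electronic energy above the reactant at its lowest located minimum at ωB97M-V/def2-TZVP//B3LYP-D3(BJ)/def2-SVP in the gas phase, came out 1.8 kcal/mol too small, which counts as a hit. The barrier in electronic energy above the reactant at its lowest located minimum at ωB97M-V/def2-TZVP//B3LYP-D3(BJ)/def2-SVP in the gas phase of the shift away from the group path lies 5.8 kcal/mol below that of the shift onto the substituted carbon path, and the shift away from the group path is favoured over the shift onto the substituted carbon path, of the paths computed.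

Now follow each path to its saddle point. Charges are IAO charges and bond orders are Wiberg bond orders in the IAO basis, at B3LYP-D3(BJ)/def2-SVP. Start with the bond that boron makes on the receiving carbon. B8-C4 has made 56% of its change in bond order at the transition state of the shift away from the group path. On the other path, B8-C5 has made 55% of its change in bond order at the transition state of the shift onto the substituted carbon path. For the place of the saddle point along each path, the transition state is central in both paths. Then the departing side: the two paths are about the same in the share of its change in bond order that B8-C9 has made, the charge on B8 and the charge on C9, all at the transition state.

The charge on the receiving carbon is the next thing to read. The two saddle points carry -0.20 e on C4 at the transition state of the shift away from the group path and -0.08 e on C5 at the transition state of the shift onto the substituted carbon path.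

Now the two products, each an isomer of the reactant. The reaction energy in electronic energy between the separate, relaxed molecules of the two sides at ωB97M-V/def2-TZVP//B3LYP-D3(BJ)/def2-SVP in the gas phase on the shift away from the group path, 2.4 kcal/mol, is lower than that on the shift onto the substituted carbon path, 8.4 kcal/mol. The forecaster's guess that the product of the shift away from the group would be at least as stable as the reactant does not hold at this level. Read with the method that gave the geometries, the barrier in electronic energy above the reactant at its lowest located minimum at B3LYP-D3(BJ)/def2-SVP in the gas phase on the shift onto the substituted carbon path, 21.9 kcal/mol, is higher than that on the shift away from the group path, 14.8 kcal/mol.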